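The path starts from two partners, and the whole change is drawn as `C/C=[C:5](/[NH+:8]1CCC1)[O-:3].[OH2:7]>>C/C=[C:5](/[N:8]1CCC1)[OH:3].[OH2:7]`. The step drawn here, read from left to right, is a proton transfer step of an addition of a nitrogen nucleophile to a heterocumulene (the proton moves in the zwitterion over one relay molecule). One partner is `C/C=[C:5](/[NH+:8]1CCC1)[O-:3]`, the other a water molecule, `[OH2:7]`. The first of these contains a four-membered ring of one nitrogen and three carbons. That nitrogen is N8. Besides its two ring carbons, N8 is bonded to H8 and to C5, and it carries a formal positive charge. C5 bears O3, which carries a formal negative charge, and C5 also has a double bond to a carbon that carries a methyl group. The two formal charges therefore stand in one molecule, on atoms joined through C5. The water molecule offers O7, bonded to H7 and to a further hydrogen.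

On the product side, N8 has no H8 and no formal charge, and O3 bears the former H7 and has no formal charge. The double bond at C5 is drawn on both sides. Two bonds must break, H8-N8 and O7-H7. Two must form, H8-O7 and O3-H7. H8 passes from N8 to O7, and H7 passes from O7 to O3. O7 is the one atom that takes part in both transfers: it receives H8 and gives up H7, and it ends in a water molecule again.

Unless the sentence names something else, read every energy as electronic energy at B3LYP-D3(BJ)/ma-def2-SVP (with p functions on hydrogen) in a conductor-like polarizable continuum model of water and every barrier as measured from the complex of the two partners; the geometries were optimised in that medium too. The bond orders are of Wiberg's kind, in the IAO basis and the charges are IAO charges. The atoms to look at are H8 and H7, each with its old and its new partner. 24% of the way along the stretch of the path in which the bonds change, the electronic energy at B3LYP-D3(BJ)/ma-def2-SVP (with p functions on hydrogen) in a conductor-like polarizable continuum model of water lies 3.4 kcal/mol above the complex of the two partners; H8-O7 measures 1.56 Å (bond order 0.17), O3-H7 measures 1.40 Å (0.26), H8-N8 measures 1.06 Å (0.72), O7-H7 measures 1.05 Å (0.62).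

Where does the transition state lie? The transition state is reached at 42% of the stretch of the path in which the bonds change. What do the four bonds measure at that point? 42% of the way along the stretch of the path in which the bonds change, the electronic energy at B3LYP-D3(BJ)/ma-def2-SVP (with p functions on hydrogen) in a conductor-like polarizable continuum model of water lies 7.0 kcal/mol above the complex of the two partners; H8-O7 measures 1.44 Å (bond order 0.27), O3-H7 measures 1.08 Å (0.57), H8-N8 measures 1.13 Å (0.62), O7-H7 measures 1.39 Å (0.31). How high is the transition state? The climb comes out as a barrier of 7.0 kcal/mol at B3LYP-D3(BJ)/ma-def2-SVP (with p functions on hydrogen) in a conductor-like polarizable continuum model of water, in electronic energy, above the complex of the two partners. Beside it stands a barrier of 8.2 kcal/mol at ωB97M-V/def2-TZVP//B3LYP-D3(BJ)/ma-def2-SVP (with p functions on hydrogen) in a conductor-like polarizable continuum model of water, in electronic energy, above the complex of the two partners. How far have the four bonds come at the transition state? The four forming and breaking bonds have made 47% of their change in bond order at the transition state, on average: by that measure (under 40% early, over 60% late) it is central; where it lies on the way, in per cent of the stretch, is another measure. Which is further along there, the breaking O7-H7 or the breaking H8-N8? O7-H7 is further along than H8-N8 at the transition state. And how do the two forming bonds, O3-H7 and H8-O7, compare there? At the transition state, H8-O7 is less advanced than O3-H7.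

The path runs in one stage. Do the bonds change together or one after the other? Along the path H8-N8 lags behind O7-H7, and along the path H8-O7 and H8-N8 change together.

The atoms to look at once more are H8 and H7. 96% of the way along the stretch of the path in which the bonds change, the electronic energy at B3LYP-D3(BJ)/ma-def2-SVP (with p functions on hydrogen) in a conductor-like polarizable continuum model of water lies 0.9 kcal/mol below the complex of the two partners; H8-O7 measures 1.00 Å (bond order 0.72), O3-H7 measures 0.98 Å (0.74), H8-N8 measures 1.75 Å (0.16), O7-H7 measures 1.76 Å (0.11). The path goes on beyond the point at 96% of that stretch: the energy there is still 3.0 kcal/mol above the minimum at the product end of the path. The calculation gives a reaction energy of -3.9 kcal/mol at B3LYP-D3(BJ)/ma-def2-SVP (with p functions on hydrogen) in a conductor-like polarizable continuum model of water, in electronic energy, between the minima at the two ends of the path.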